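`Fc1ccc([C:3]2=[C:4](F)[C:2](=[O:8])[C:6](=[O:7])[O:9]2)cc1>>[O+:7]#[C-:6].Fc1ccc([C:3](=[O:9])[C:4](F)=[C:2]=[O:8])cc1`

`Fc1ccccc1[C:3]1=[C:4](F)[C:2](=[O:8])[C:6](=[O:7])[O:9]1>>[O+:7]#[C-:6].Fc1ccccc1[C:3](=[O:9])[C:4](F)=[C:2]=[O:8]`

Read from left to right, both reactions drawn here are of one class: each is a loss of carbon monoxide from a furan-2,3-dione to an alpha-oxoketene.

The single change between the two structures is the place of one fluorine on the phenyl ring attached to C3: the 4-fluorophenyl member carries it on the ring carbon opposite the point of attachment, the 2-fluorophenyl member on a ring carbon adjacent to that point. Each reactant contains a five-membered ring of four carbons and one oxygen. Around this ring, in the 4-fluorophenyl member and the 2-fluorophenyl member alike, O9 is bonded to C3, and C3 has a double bond to C4, which bears its own fluorine. C4 is bonded to C2, a carbonyl carbon carrying O8; C2 is bonded to C6, a carbonyl carbon carrying O7; and C6 is bonded to O9. Two bonds break, O9-C6 and C6-C2, and the drawing shows no bond forming between atoms that were unconnected. C6 and O7 are the carbon monoxide among the products, with C6-O7 rising to a triple bond. In the open chain that remains, O9-C3 rises to a double bond, C4-C3 drops to a single bond and C2-C4 rises to a double bond. The alpha-oxoketene of each member thus has a ketone at C3 and a ketene unit at C4 and C2, with the fluorine on C4. The varied group stands on C3, which keeps all its neighbours and is bonded directly to O9, an atom that loses a bond; the varied fluorine lies on the phenyl ring, several bonds away from O9.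

Both levels use one set of geometries, optimised at B3LYP-D3(BJ)/def2-SVP; the two barriers have the same kind of zero: the reactant at its lowest located minimum; gaps of 1.0 kcal/mol or less are left uncalled; the numbers compared are electronic energies in the gas phase.

The barriers at B3LYP-D3(BJ)/def2-SVP are 35.9 kcal/mol for the 4-fluorophenyl member and 34.2 kcal/mol for the 2-fluorophenyl member; between the two lies a gap of 1.7 kcal/mol, the 2-fluorophenyl member being the lower.

At B3LYP-D3(BJ)/def2-TZVP one finds a barrier of 32.1 kcal/mol for the 4-fluorophenyl member and of 30.0 kcal/mol for the 2-fluorophenyl member: the 2-fluorophenyl member has the lower barrier, by 2.1 kcal/mol.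

From B3LYP-D3(BJ)/def2-SVP to B3LYP-D3(BJ)/def2-TZVP the 4-fluorophenyl member's barrier moves by -3.8 kcal/mol and the 2-fluorophenyl member's by -4.2 kcal/mol; the 2-fluorophenyl member's barrier less the 4-fluorophenyl member's makes a gap of -1.7 kcal/mol before the change and of -2.1 kcal/mol after, a move of 0.4 kcal/mol.

With 391 pairs of 284 reactions of this class counted, by size, the median move is 3.5 kcal/mol for a barrier and 0.2 kcal/mol for a gap, and eight gaps of ten move by 0.7 kcal/mol or less; 226 of the pairs have a gap that is called at B3LYP-D3(BJ)/def2-SVP: at B3LYP-D3(BJ)/def2-TZVP the order is kept in 209 of these, turned round in none and too close to call in 17; the class's count takes in this pair too.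

Turning to a further pair of the class, the gap at B3LYP-D3(BJ)/def2-TZVP is usually found within 0.7 kcal/mol of the gap at B3LYP-D3(BJ)/def2-SVP; the barriers themselves move at least twice as far: 3.5 kcal/mol in the median against 0.2 kcal/mol; these numbers leave aside how near either level comes to the truth.

The gap of this pair moves by 0.4 kcal/mol, which lies within the 0.7 kcal/mol that covers eight cases of ten; the 2-fluorophenyl member has the lower barrier at B3LYP-D3(BJ)/def2-SVP and at B3LYP-D3(BJ)/def2-TZVP alike: the order holds.

How often such an estimate holds was counted on some computed cases of the class; for further cases it may hold less often.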